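In `C[CH2:9][C:7](=[O:8])[N-:3][N+:4](C)(C)C` the methylene carbon C9 of an ethyl group sits on the carbonyl carbon C7, which is double-bonded to O8 and single-bonded to N3. N3 carries a formal negative charge and is bonded to N4, which bears three methyl groups and a formal positive charge. The step as drawn is `C[CH2:9][C:7](=[O:8])[N-:3][N+:4](C)(C)C>>C[CH2:9][N:3]=[C:7]=[O:8].C[N:4](C)C`. The step drawn here, read from left to right, is a Curtius-type rearrangement of an N-acyl aminimide, the carbon group passing from the acyl carbon to nitrogen as the tertiary amine leaves. Two bonds break, C9-C7 and N3-N4, and one forms, C9-N3. N4 ends as the neutral nitrogen of trimethylamine, `CN(C)C`. The other product is ethyl isocyanate, `C[CH2:9][N:3]=[C:7]=[O:8]`, in which C9-N3 is the new bond and C7-N3 rises to a double bond. N3 is now neutral, and C7 bears two double bonds, one to N3 and one to O8.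

The geometries come from B3LYP-D3(BJ)/def2-SVP; the barriers, electronic energies in the gas phase, count from the reactant at its lowest located minimum. This step's barrier is 32.4 kcal/mol at B3LYP-D3(BJ)/def2-SVP and 36.4 kcal/mol at ωB97M-V/def2-TZVP: it moves by +4.0 kcal/mol. The moves of 33 steps computed alike in its class have the median +3.9 kcal/mol; eight of ten of those steps lie between +3.6 kcal/mol and +5.6 kcal/mol: this step lies inside that span. The class's median added to the barrier at B3LYP-D3(BJ)/def2-SVP estimates the barrier at ωB97M-V/def2-TZVP for a next step computed alike, 1.7 kcal/mol being the allowance: of the steps counted, eight of ten or more bear that out. The bare distance between this step's two barriers is 4.0 kcal/mol; the sum comes to 36.3 kcal/mol with the median, 0.1 kcal/mol away: within the allowance. This step is itself among the 33 steps counted.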